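Start at the reactant end of the path, and take the whole reaction onto the board: `CC[C:4]#[N+:1][CH2-:7].CC[C:2]#[C:6]C>>CC[C:4]1=[N:1][CH2:7][C:2](CC)=[C:6]1C`. You have two molecules in front of you. The left one is `CC[C:4]#[N+:1][CH2-:7]`, and its spine runs through C4, N1 and C7. C4 carries an ethyl group and is joined to N1 by a triple bond. N1 bears the positive formal charge. C7 is a methylene end, singly bonded to N1, and it bears the negative formal charge. The right one is `CC[C:2]#[C:6]C`. Its triple bond joins C2 to C6; C2 carries an ethyl group and C6 carries a methyl group.

As drawn, from left to right, this step is a 1,3-dipolar cycloaddition of a nitrile ylide to an alkyne.

Now read the other side of the arrow, `CC[C:4]1=[N:1][CH2:7][C:2](CC)=[C:6]1C`. This molecule has a five-membered ring, and the ring carries two double bonds. Walk round the ring and you meet the atoms C4, N1, C7, C2 and C6. Set that walk beside the two reactants and you can name what has to be made. Two bonds form: C4-C6 and C7-C2. Each outer atom of the left molecule ends up bonded to one carbon of the alkyne, C4 to C6 and C7 to C2. Notice what stays in place: one ethyl group on C4, the other on C2, and the methyl group on C6. C6-C2 and C4-N1 are each drawn as a triple bond on the left of the arrow and as a double bond on the right. N1 and C7 carry no formal charge in the product.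

You need two conventions for what comes next. What follows is electronic energy at B3LYP-D3(BJ)/def2-SVP in the gas phase, with each barrier counted from the complex of the two partners, wherever nothing else is named. The bond orders are of Wiberg's kind, in the IAO basis.

Take C4 and C6 on one side of the new ring, and C7 and C2 on the other. At 3% of the stretch of the path in which the bonds change, the electronic energy at B3LYP-D3(BJ)/def2-SVP in the gas phase is 11.4 kcal/mol above the complex of the two partners, with C4-C6 at 2.69 Å (bond order 0.06), C7-C2 at 2.83 Å (0.06).

Where does the transition state lie? The transition state lies at 28% of the stretch of the path in which the bonds change. How high does it stand? The calculation gives a 14.7 kcal/mol barrier in electronic energy above the complex of the two partners at B3LYP-D3(BJ)/def2-SVP in the gas phase. Beside that stands a 16.0 kcal/mol barrier in electronic energy above the complex of the two partners at ωB97M-V/def2-TZVP//B3LYP-D3(BJ)/def2-SVP in the gas phase. How far have C4-C6 and C7-C2 come there? The two forming bonds have made 19% of their change in bond order at the transition state, on average: by that measure (under 40% early, over 60% late) it is early; where it lies on the way, in per cent of the stretch, is another measure. The path has a single stage.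

Go back to C4-C6 and C7-C2 now. At 97% of the stretch of the path in which the bonds change, the electronic energy at B3LYP-D3(BJ)/def2-SVP in the gas phase is 55.7 kcal/mol below the complex of the two partners, with C4-C6 at 1.70 Å (bond order 0.96), C7-C2 at 1.56 Å (0.98). At 97% of that stretch the path is not yet at its end: the energy there lies 26.8 kcal/mol above the minimum at the product end of the path. For the whole path the calculation finds a reaction energy of -82.5 kcal/mol in electronic energy between the minima at the two ends of the path at B3LYP-D3(BJ)/def2-SVP in the gas phase.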